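What the forecaster had in front of it was the drawing of the step, the bonds that change, the level and the medium; what it lacked was any number from the calculation. The drawing is this: `FC(F)(F)/[C:1]([C:6](Cl)=[CH2:2])=[CH:3]/[CH3:4]>>FC(F)(F)/[C:1](=[C:6](\Cl)[CH3:2])[CH:3]=[CH2:4]`. The step drawn here, read from left to right, is a [1,5]-sigmatropic hydrogen shift.

On the left, C1 carries the trifluoromethyl group and is joined to C6, which carries the chlorine. C1 is double-bonded to C3, C6 is double-bonded to the methylene end C2, and C3 bears the methyl carbon C4 with H4 on it. On the right, the former H4 sits on C2, and C4 has become a methylene end. H4-C4 breaks and H4-C2 forms. C4-C3 rises to a double bond, as does C1-C6; C3-C1 drops to a single bond, as does C6-C2.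

The forecaster reasoned that the hydrogen would sit roughly midway between C4 and C2. It expected the two partial bonds to be nearly equal in length. H4-C2 should be marginally longer, since the hydrogen should still lie slightly closer to its origin. The product swaps a terminal methylene and a trisubstituted double bond for a terminal vinyl and a tetrasubstituted double bond. The forecaster judged that reactant and product should lie close in energy, and that this would keep the transition state central. For the barrier, the forecaster reasoned that the chain would have to bend to bring C2 and C4 close. It argued that the chlorine, the trifluoromethyl group and the methyl would get in each other's way there, and that this cost would count into the barrier. It expected the hydrogen's migration across the chain to set the base of the barrier, with that extra cost on top.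

Now the calculation. The saddle point it locates has a single imaginary frequency of 1624i cm-1. H4-C2 makes up 51% of the stretching of the two forming and breaking bonds in the imaginary mode, and H4-C4 makes up 49% of the stretching of the two forming and breaking bonds in the imaginary mode. The path opens with H4-C4 measuring 1.10 Å at the reactant end of the path. The optimised saddle point has H4-C2 measuring 1.42 Å at the transition state. The forecast of 1.42 Å for H4-C2 turned out exactly right, which counts as a hit. On the other side of the hydrogen stands H4-C4 measuring 1.43 Å. For this bond, the forecast of 1.40 Å for H4-C4 turned out 0.03 Å too short, which counts as a hit. H4-C2 at the transition state, 1.42 Å, and H4-C4, 1.43 Å, are about the same. The other end of the path has H4-C2 measuring 1.10 Å at the product end of the path.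

Next, how high the climb is. Unless something else is named, barriers are counted from the reactant at its lowest located minimum and given in electronic energy, in the gas phase, at PBE0-D3(BJ)/def2-SVP//B3LYP-D3(BJ)/def2-SVP. Between the two ends of the step lies a 2.7 kcal/mol reaction energy in electronic energy between the reactant and the product, each at its lowest located minimum at PBE0-D3(BJ)/def2-SVP//B3LYP-D3(BJ)/def2-SVP in the gas phase. For the saddle point the calculation arrives at a barrier that comes to 33.5 kcal/mol in electronic energy above the reactant at its lowest located minimum at PBE0-D3(BJ)/def2-SVP//B3LYP-D3(BJ)/def2-SVP in the gas phase. The blind forecast of 37.0 kcal/mol for the barrier in electronic energy above the reactant at its lowest located minimum at PBE0-D3(BJ)/def2-SVP//B3LYP-D3(BJ)/def2-SVP in the gas phase turned out 3.5 kcal/mol too high.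

That leaves the look of the saddle point. Charges are IAO charges and bond orders are Wiberg bond orders in the IAO basis, at B3LYP-D3(BJ)/def2-SVP. The two bonds to the hydrogen show a bond order of 0.46 for H4-C2 at the transition state and a bond order of 0.46 for H4-C4. One pair of carbon-carbon bonds stands at a bond order of 1.44 for C3-C1 and a bond order of 1.38 for C6-C2. The other pair stands at a bond order of 1.39 for C4-C3 and a bond order of 1.37 for C1-C6. On the carbon giving up the hydrogen the calculation has C4 with a charge of -0.39 e at the reactant end of the path, next to C4 with a charge of -0.35 e at the transition state. On the receiving carbon it has C2 with a charge of -0.29 e at the reactant end of the path, next to C2 with a charge of -0.36 e at the transition state. As for the progress of the bonds to hydrogen, H4-C2 has made 49% of its change in bond order, and H4-C4 has made 52% of its change in bond order. On average the two forming and breaking bonds stand at 50% of their change in bond order. The blind forecast that the transition state would be central holds: this is a central transition state.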